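Which bonds have to be made and which undone to get from the left side to the right side of `Br[c:7]1[cH:2][cH:4]o[cH:9]1.c1ccc([C:3](c2ccccc2)=[S:1])cc1>>Br[C:7]1=[CH:2][C@H:4]2O[C@@H:9]1[S:1][C:3]2(c1ccccc1)c1ccccc1`?

Two bonds have to be made, C4-C3 and C9-S1, and C3-S1 drops to a single bond. The step drawn here, read from left to right, is a hetero-Diels-Alder reaction of a diene with a thiocarbonyl compound.

The left side holds two molecules. One is a furan, a five-membered ring of four carbons and one oxygen, with a bromine atom on one ring carbon. Going round it, the oxygen is bonded to C4 and C9, C4 is double-bonded to C2, C2 is joined to C7, and C7, which bears the bromine, is double-bonded to C9. C4, C2 and C9 each carry one hydrogen. The other molecule is thiobenzophenone: C3 is double-bonded to S1 and carries two phenyl rings.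

The new bonds run from the two carbons next to the oxygen to the two ends of C3-S1: C4 bonds to C3, and C9 bonds to S1. No bond is lost altogether, and the two molecules on the left become one molecule on the right. Inside the former furan, C4-C2 and C7-C9 each drop to a single bond, and C2-C7 rises to a double bond. The product is a bridged bicycle: a six-membered ring of five carbons and one sulfur, spanned by the oxygen as a one-atom bridge. C4 and C9 are drawn as stereocentres, each holding a hydrogen, the oxygen and two ring neighbours. C3 now holds S1, C4 and the two phenyl rings.

All energies are electronic energies in the gas phase; reaction energies are differences between the separate, relaxed molecules of the two sides; the two levels differ in how the energy is computed, not in the structures: the geometries are those of B3LYP-D3(BJ)/def2-SVP. At B3LYP-D3(BJ)/def2-SVP this step's reaction energy is -5.0 kcal/mol; at ωB97M-V/def2-TZVP it is -10.0 kcal/mol, a shift of -5.0 kcal/mol. For this class (160 counted steps), the shift has a median of -3.8 kcal/mol, eight of ten from -5.9 kcal/mol to -1.6 kcal/mol; this step is among those counted and lies inside that span. With a further step of this class in hand, the reaction energy at ωB97M-V/def2-TZVP is estimated as the one at B3LYP-D3(BJ)/def2-SVP less 3.8 kcal/mol; 2.2 kcal/mol is the margin, as far as that span reaches from the median; the margin is on the shift between the two levels alone, not on how accurate either level is; in this class the margin exceeds half of the median shift (2.2 kcal/mol against 3.8 kcal/mol): eight of ten counted steps shift the same way, by anything from -5.9 kcal/mol to -1.6 kcal/mol, so the rule gives the direction rather than the size. This step by the rule: -5.0 kcal/mol less 3.8 kcal/mol comes to -8.8 kcal/mol; the value computed at ωB97M-V/def2-TZVP is -10.0 kcal/mol, 1.2 kcal/mol away, inside the margin; taken over unchanged, the value at B3LYP-D3(BJ)/def2-SVP would lie 5.0 kcal/mol from the one at ωB97M-V/def2-TZVP.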